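`CC/[CH:1]=[N+:2](/C)[CH2-:7].Br[C:4]#[CH:5]>>CC[C@@H:1]1[N:2](C)[CH2:7][CH:5]=[C:4]1Br`

`CC/[CH:1]=[N+:2](/C)[CH2-:7].CO[C:4]#[CH:5]>>CC[C@H:1]1[N:2](C)[CH2:7][CH:5]=[C:4]1OC`

One class holds both reactions shown: taken from left to right as drawn, either one is a 1,3-dipolar cycloaddition of an azomethine ylide to an alkyne.

Same in both: the azomethine ylide on the left-hand side, with an ethyl group on C1, a double bond C1-N2, a methyl group on N2 and a methylene end C7, drawn with a positive charge on N2 and a negative charge on C7. Its partner on the left is a terminal alkyne with the triple bond C4-C5 and a hydrogen on C5. On the right-hand side of each reaction stands one molecule, a five-membered ring of C1, N2, C7, C5 and C4. Two new bonds close that ring: C1-C4 forms, and C7-C5 forms. C1-N2 drops to a single bond, and the formal charges on N2 and C7 are gone. C4-C5 is a double bond on the right. No pair of atoms bonded on the left is apart on the right. The one changed group: the bromo member has a bromine on C4, and the methoxy member has a methoxy group on C4, attached through its oxygen. On the left, that group sits directly on an alkyne carbon whose bonds change. On the right, it sits on the same atom, now a ring alkene carbon bonded to C1 and C5.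

Gas phase and electronic energy are common to the four reaction energies; reaction energies are ranked with their signs, the more negative being the lower, and not ranked at 1.0 kcal/mol or less apart; both reaction energies are defined alike: the difference between the separate, relaxed molecules of the two sides, with the left-hand side subtracted; the four numbers rest on the structures optimised at B3LYP-D3(BJ)/def2-SVP.

The reaction energies at B3LYP-D3(BJ)/def2-SVP are -93.4 kcal/mol (the bromo member) and -96.1 kcal/mol (the methoxy member), so that the methoxy member lies 2.7 kcal/mol lower.

At B3LYP-D3(BJ)/def2-TZVP the reaction energy of the bromo member is -85.6 kcal/mol and that of the methoxy member -87.4 kcal/mol; the methoxy member's reaction energy is the lower of the two, by 1.8 kcal/mol.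

The difference, the methoxy member's reaction energy less the bromo member's, is itself a reaction energy: that of a formal exchange, the methoxy member's reaction run forwards and the bromo member's run backwards.

The step from B3LYP-D3(BJ)/def2-SVP to B3LYP-D3(BJ)/def2-TZVP changes the reaction energy of the bromo member by +7.8 kcal/mol and that of the methoxy member by +8.7 kcal/mol; the difference was -2.7 kcal/mol and becomes -1.8 kcal/mol: a change of 0.9 kcal/mol.

For this class the count runs over 545 pairs, which draw on 374 reactions: one reaction energy shifts by 7.3 kcal/mol and a pair's difference by 0.5 kcal/mol (median sizes); in eight pairs out of ten the difference changes by 0.9 kcal/mol at most; a lower member can be named at B3LYP-D3(BJ)/def2-SVP in 468 pairs: at B3LYP-D3(BJ)/def2-TZVP the same member is lower in 448, the other in none, and the call is too close in 20; this pair is part of that count.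

For a pair of the class that was not counted, take the difference at B3LYP-D3(BJ)/def2-TZVP to be its value at B3LYP-D3(BJ)/def2-SVP: within 0.9 kcal/mol of that value eight times out of ten; in 448 of the 468 ranked pairs the lower member stays the same; for a single reaction energy the median shift is 7.3 kcal/mol, two times the difference's 0.5 kcal/mol or more; the counts compare one setting with the other and give no verdict on either level.

In this pair the difference changes by 0.9 kcal/mol, within the rule's 0.9 kcal/mol; the ranking is the same both times: the methoxy member lies lower at B3LYP-D3(BJ)/def2-SVP and at B3LYP-D3(BJ)/def2-TZVP.

How often such an estimate holds was counted on some computed cases of the class; for further cases it may hold less often.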